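Question: for the step `c1ccc(/[CH:1]=[CH:9]/[CH2:5][B:2]2OCCO2)nc1>>c1ccc([C@@H:1]([CH:9]=[CH2:5])[B:2]2OCCO2)nc1`, which bonds change between which atoms, and what barrier does the calculation give for it?

B2-C1 has to form and B2-C5 has to break. The step drawn here, read from left to right, is a 1,3-borotropic shift of an allylboron compound.

The reactant is a single neutral molecule in which B2 is bound to three atoms: two oxygens and C5. Those two oxygens and B2 belong to a five-membered ring, closed by two methylene carbons. C5 is a methylene carbon that bears B2 and is joined to C9 by a single bond. C9 carries one hydrogen and a double bond to C1. C1 carries one hydrogen and a pyridine ring, a six-membered ring attached through the carbon next to its nitrogen. Across the C1-C9 double bond, the pyridine ring and C5 are drawn trans. The three carbons C1, C9 and C5 are the chain along which boron changes its point of attachment. As B2-C5 breaks and B2-C1 forms, C5-C9 rises to a double bond and C9-C1 drops to a single bond. The boron-containing ring and the pyridine ring are the same on both sides of the arrow, and no hydrogen changes its place. New in the product are the B2-C1 bond and the C5-C9 double bond. C1 now bears boron, hydrogen, the pyridine ring and C9, so it is a stereocentre, drawn in one configuration, and C5 is now the methylene end of a vinyl group.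

Electronic energies in the gas phase, barriers from the reactant at its lowest located minimum; both levels on geometries from B3LYP-D3(BJ)/def2-SVP. This step's barrier reads 37.6 kcal/mol at M06-2X/def2-TZVP and 39.2 kcal/mol at ωB97M-V/def2-TZVP, a move by +1.6 kcal/mol. The 87 steps of its class computed alike show +1.6 kcal/mol in the median for that change, eight of ten between +1.2 kcal/mol and +1.8 kcal/mol: this step lies inside that span. What to allow for on a next step of this class computed alike: 0.4 kcal/mol around the barrier at M06-2X/def2-TZVP with the class's median added, as in eight of ten or more of these steps. On this step itself 37.6 kcal/mol with the median added gives 39.2 kcal/mol, 0.0 kcal/mol from the 39.2 kcal/mol at ωB97M-V/def2-TZVP: within that allowance; with nothing added the two barriers lie 1.6 kcal/mol apart; this step is one of the 87 steps counted.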